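`COc1ccc([N:1]=[N+:2]=[N-:8])cc1.C/[CH:6]=[CH:3]\C=O`

I start with the bonds. N1-C3 has to form and N8-C6 has to form, and the whole reaction as drawn is `COc1ccc([N:1]=[N+:2]=[N-:8])cc1.C/[CH:6]=[CH:3]\C=O>>COc1ccc([N:1]2[N:2]=[N:8][C@@H:6](C)[C@H:3]2C=O)cc1`. Now the atoms, one at a time. N1 carries the methoxyphenyl ring and is doubly bonded to N2. N2 is the middle atom of the azide and bears a formal positive charge. N8 is the terminal nitrogen and bears a formal negative charge. In the alkene, C3 carries the formyl group and C6 carries the methyl group, and the two are doubly bonded to each other. So the three nitrogens make a chain with N1 and N8 at its ends, and the two carbons make a pair. The drawing fixes the pairing: N1 goes to C3, N8 goes to C6. I take that as given. Two bonds form, then. N1-N2 drops to a single bond. C3-C6 drops to a single bond. In the drawn product, N2 is doubly bonded to N8, and N2 and N8 carry no formal charges. The drawn product has a five-membered ring. C3 and C6 are stereocentres in it.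

As drawn, from left to right, this step is a 1,3-dipolar cycloaddition of an azide to an alkene.

The two new bonds are N1-C3 and N8-C6. I fix the terms of the calculation now. Here the level is B3LYP-D3(BJ)/def2-SVP in the gas phase, energies are told in electronic energy and a barrier is measured from the complex of the two partners, save where something else is named. The bond orders are of Wiberg's kind, in the IAO basis.

I look at N1-C3 and N8-C6 along the path, at their lengths and bond orders. 26% into the stretch of the path in which the bonds change, the electronic energy at B3LYP-D3(BJ)/def2-SVP in the gas phase stands at 16.2 kcal/mol above the complex of the two partners; N1-C3 is 2.37 Å long (bond order 0.13), N8-C6 is 2.22 Å long (0.21).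

Where does the transition state lie? The transition state lies at 44% of the stretch of the path in which the bonds change.

How high is the barrier? Here I get a barrier of 19.2 kcal/mol at B3LYP-D3(BJ)/def2-SVP in the gas phase, in electronic energy, above the complex of the two partners. Next to it stands a barrier of 23.5 kcal/mol at ωB97M-V/def2-TZVP//B3LYP-D3(BJ)/def2-SVP in the gas phase, in electronic energy, above the complex of the two partners.

How far have the forming bonds changed at the transition state? The two forming bonds have made 38% of their change in bond order at the transition state, on average: by that measure (under 40% early, over 60% late) it is early; where it lies on the way, in per cent of the stretch, is another measure. The path has a single stage.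

I keep my eye on the same two labels. Then I return to N1-C3 and N8-C6. 74% into the stretch of the path in which the bonds change, the electronic energy at B3LYP-D3(BJ)/def2-SVP in the gas phase stands at 9.0 kcal/mol above the complex of the two partners; N1-C3 is 1.92 Å long (bond order 0.61), N8-C6 is 1.59 Å long (0.86). At 74% of that stretch the path is not yet at its end: the energy there lies 25.7 kcal/mol above the minimum at the product end of the path. The step comes with a -16.7 kcal/mol reaction energy at B3LYP-D3(BJ)/def2-SVP in the gas phase, in electronic energy, between the minima at the two ends of the path.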